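Two bonds have to be made in `CCOC(=O)[C:4]#[N+:1][S-:6].C[CH:5]=[O:8]>>CCOC(=O)[C:4]1=[N:1][S:6][O:8][C@H:5]1C`: C4-C5 and S6-O8. Nothing is drawn as breaking outright, but C5-O8 drops to a single bond, and C4-N1 is drawn triple on the left and double on the right. Look at the left side the way you look at any two reagents in a flask. C4 carries the ester group, N1 carries the positive charge and S6 the negative one. In the other partner, C5 carries a methyl group and is double-bonded to O8. The carbon end of the first partner has to reach the carbonyl carbon, and the sulfur end has to reach the carbonyl oxygen. The product `CCOC(=O)C1=NSO[C@H]1C` contains a five-membered ring. The ester group and the methyl group stand on neighbouring ring carbons.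

As drawn, from left to right, this step is a 1,3-dipolar cycloaddition of a nitrile sulfide to a carbonyl group. This way round is one of two ways in which these two partners could add; calculation alone does not settle which way such partners take in an experiment.

What I want from a computed result is one figure for how hard this step is. How high is that figure, and what becomes of it when the kind of energy, the method or the medium changes?

Throughout, energies are given in electronic energy at ωB97M-V/def2-TZVP//B3LYP-D3(BJ)/def2-SVP in the gas phase and a barrier is counted from the separated molecules, unless something else is named. On that footing this step has a barrier of 15.8 kcal/mol in electronic energy above the separated molecules at ωB97M-V/def2-TZVP//B3LYP-D3(BJ)/def2-SVP in the gas phase. That is the bare figure, and I go on from it one kind of energy at a time. Next in line is a barrier of 17.2 kcal/mol in electronic energy with zero-point energy above the separated molecules at ωB97M-V/def2-TZVP//B3LYP-D3(BJ)/def2-SVP in the gas phase. Then comes a barrier of 16.3 kcal/mol in enthalpy above the separated molecules at ωB97M-V/def2-TZVP//B3LYP-D3(BJ)/def2-SVP in the gas phase. Free energy is next, first for a fixed pressure, where the saddle point has a barrier of 29.9 kcal/mol in free energy (harmonic, 1 atm) above the separated molecules at ωB97M-V/def2-TZVP//B3LYP-D3(BJ)/def2-SVP in the gas phase. Swapping the treatment of the low modes turns that into a barrier of 30.2 kcal/mol in free energy (low modes after Grimme, 1 atm) above the separated molecules at ωB97M-V/def2-TZVP//B3LYP-D3(BJ)/def2-SVP in the gas phase.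

For dissolved molecules, the standard state is the fixed concentration to which the free energy of each species is referred. Counted that way, the same saddle point carries a barrier of 28.1 kcal/mol in free energy (harmonic, 1 M) above the separated molecules at ωB97M-V/def2-TZVP//B3LYP-D3(BJ)/def2-SVP in the gas phase. The other low-mode treatment brings a barrier of 28.4 kcal/mol in free energy (low modes after Grimme, 1 M) above the separated molecules at ωB97M-V/def2-TZVP//B3LYP-D3(BJ)/def2-SVP in the gas phase.

Now the geometries stay as they are and only the method changes. The barrier in electronic energy above the separated molecules in the gas phase, always with the saddle point and the minima on both sides as optimised at B3LYP-D3(BJ)/def2-SVP, comes to 11.9 kcal/mol at B3LYP-D3(BJ)/def2-SVP, 18.7 kcal/mol at B3LYP/6-31G(d), 10.6 kcal/mol at PBE0-D3(BJ)/def2-SVP, 17.2 kcal/mol at ωB97X-D/6-311+G(d,p) and 15.8 kcal/mol at ωB97M-V/def2-TZVP. Taking the methods in turn, set against B3LYP-D3(BJ)/def2-SVP, B3LYP/6-31G(d)//B3LYP-D3(BJ)/def2-SVP raises the barrier, counted from the separated molecules, by 6.8 kcal/mol; both barriers are in electronic energy in the gas phase. Next, set against B3LYP-D3(BJ)/def2-SVP, PBE0-D3(BJ)/def2-SVP//B3LYP-D3(BJ)/def2-SVP lowers the barrier, counted from the separated molecules, by 1.3 kcal/mol; both barriers are in electronic energy in the gas phase. Last of the three, set against B3LYP-D3(BJ)/def2-SVP, ωB97X-D/6-311+G(d,p)//B3LYP-D3(BJ)/def2-SVP raises the barrier, counted from the separated molecules, by 5.3 kcal/mol; both barriers are in electronic energy in the gas phase.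

The solvent comes at the end, with the same saddle point and two continuum models for each of two solvents. For the first solvent, going from the gas phase to a conductor-like polarizable continuum model of toluene at B3LYP-D3(BJ)/def2-SVP, in electronic energy, raises the barrier, counted from the separated molecules, by 1.1 kcal/mol, and going from the gas phase to the SMD (solvation model based on density) continuum model of toluene at B3LYP-D3(BJ)/def2-SVP, in electronic energy, raises the barrier, counted from the separated molecules, by 2.1 kcal/mol. For the second, going from the gas phase to a conductor-like polarizable continuum model of acetonitrile at B3LYP-D3(BJ)/def2-SVP, in electronic energy, raises the barrier, counted from the separated molecules, by 2.0 kcal/mol, and going from the gas phase to the SMD (solvation model based on density) continuum model of acetonitrile at B3LYP-D3(BJ)/def2-SVP, in electronic energy, raises the barrier, counted from the separated molecules, by 2.6 kcal/mol.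

Where does the step lead? The step has a reaction energy that comes to -25.4 kcal/mol in electronic energy between the minima at the two ends of the path at ωB97M-V/def2-TZVP//B3LYP-D3(BJ)/def2-SVP in the gas phase. The path shows a reaction energy that comes to -11.7 kcal/mol in electronic energy between the minima at the two ends of the path at B3LYP-D3(BJ)/def2-SVP in the gas phase.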